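Two bonds have to be made in `[CH:1]#[N+:5][CH2-:4].CC[C:8]#[CH:6]>>CC[C:8]1=[CH:6][CH:1]=[N:5][CH2:4]1`: C1-C6 and C4-C8, and no bond has to be broken outright. Let us read the left side with care. In `[CH:1]#[N+:5][CH2-:4]`, C1 is the carbon that bears a hydrogen at the triple-bonded end, C4 is the methylene end, and N5 stands between them. N5 carries the positive formal charge and C4 the negative one. In `[CH:6]#[C:8]CC`, C6 is the terminal carbon of the triple bond and C8 is the carbon that carries the ethyl group. C6-C8 is a triple bond on the left and a double bond on the right, and so is C1-N5. Now we walk round the ring of the product: C8, C6, C1, N5, C4, five atoms, with the ethyl group on C8 and neither formal charge left.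

The step drawn here, read from left to right, is a 1,3-dipolar cycloaddition of a nitrile ylide to an alkyne.

We work from one set of geometries: the saddle point and the minima on both sides are optimised at B3LYP-D3(BJ)/def2-SVP in the gas phase, and every other level on our board is a single point on those geometries. How high is the saddle point above the two molecules? How much energy separates the two sides? And how far do those two numbers differ from level to level?

One convention for the board: unless the sentence names something else, read every energy as electronic energy at B3LYP-D3(BJ)/def2-SVP in the gas phase and every barrier as measured from the separated molecules. The calculation finds a barrier that comes to 8.0 kcal/mol in electronic energy above the separated molecules at B3LYP-D3(BJ)/def2-SVP in the gas phase. For the two sides of the reaction, we write a reaction energy that comes to -92.3 kcal/mol in electronic energy between the separate, relaxed molecules of the two sides at B3LYP-D3(BJ)/def2-SVP in the gas phase.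

Next we strike out the dispersion term and keep the basis set. That column holds a barrier that comes to 13.0 kcal/mol in electronic energy above the separated molecules at B3LYP/def2-SVP//B3LYP-D3(BJ)/def2-SVP in the gas phase. Beside it stands a reaction energy that comes to -86.9 kcal/mol in electronic energy between the separate, relaxed molecules of the two sides at B3LYP/def2-SVP//B3LYP-D3(BJ)/def2-SVP in the gas phase. At B3LYP-D3(BJ)/def2-SVP, in electronic energy, the D3(BJ) dispersion term lowers the barrier, counted from the separated molecules, by 5.0 kcal/mol.

What happens with another basis set, still with no dispersion term? Here we find a barrier that comes to 11.5 kcal/mol in electronic energy above the separated molecules at B3LYP/6-31G(d)//B3LYP-D3(BJ)/def2-SVP in the gas phase. The entry for the two sides is a reaction energy that comes to -90.8 kcal/mol in electronic energy between the separate, relaxed molecules of the two sides at B3LYP/6-31G(d)//B3LYP-D3(BJ)/def2-SVP in the gas phase. From B3LYP-D3(BJ)/def2-SVP to B3LYP/6-31G(d)//B3LYP-D3(BJ)/def2-SVP the barrier, counted from the separated molecules, rises by 3.5 kcal/mol; both barriers are in electronic energy in the gas phase.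

Now the dispersion term returns, with a new basis set. The next column has a barrier that comes to 9.4 kcal/mol in electronic energy above the separated molecules at B3LYP-D3(BJ)/def2-TZVP//B3LYP-D3(BJ)/def2-SVP in the gas phase. Its companion is a reaction energy that comes to -86.9 kcal/mol in electronic energy between the separate, relaxed molecules of the two sides at B3LYP-D3(BJ)/def2-TZVP//B3LYP-D3(BJ)/def2-SVP in the gas phase. From B3LYP-D3(BJ)/def2-SVP to B3LYP-D3(BJ)/def2-TZVP//B3LYP-D3(BJ)/def2-SVP the barrier, counted from the separated molecules, rises by 1.4 kcal/mol; both barriers are in electronic energy in the gas phase.

One column remains, with a different functional on that same basis set. In it we enter a barrier that comes to 10.7 kcal/mol in electronic energy above the separated molecules at M06-2X/def2-TZVP//B3LYP-D3(BJ)/def2-SVP in the gas phase. Under it goes a reaction energy that comes to -90.7 kcal/mol in electronic energy between the separate, relaxed molecules of the two sides at M06-2X/def2-TZVP//B3LYP-D3(BJ)/def2-SVP in the gas phase. From B3LYP-D3(BJ)/def2-SVP to M06-2X/def2-TZVP//B3LYP-D3(BJ)/def2-SVP the barrier, counted from the separated molecules, rises by 2.7 kcal/mol; both barriers are in electronic energy in the gas phase.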